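What can be read off the drawings before any number is asked for? The hydrogen member is `O[CH2:9][C-:6]=[NH2+:4]`, the ethynyl member `C#C[CH:9](O)[C-:6]=[NH2+:4]`. In both, C6 bears a formal negative charge and is joined to the positively charged nitrogen N4 on one side and to C9 on the other. C9 bears a hydroxyl group and the hydrogen H9. In the step, C9-H9 breaks and C6-H9 forms, giving `[NH2:4]/[CH:6]=[CH:9]\O` and `C#C/[C:9](O)=[CH:6]/[NH2:4]`. The one change sits on C9 itself, the atom that gives up H9: a hydrogen there in one case, an ethynyl group in the other.

What would such a change do to the barrier? The forecaster pictured H9 moving with its electron pair toward C6, and it reasoned that C9 would take on some positive character while a double bond grows between C9 and C6. The forecaster thought the hydroxyl group would already do the main stabilising work at C9. It reasoned that the ethynyl group should pull electrons inductively, which would hinder the shift. The forecaster argued that the triple bond could spread positive charge and would conjugate with the new double bond. It expected the conjugation to outweigh the inductive cost by a small margin, so the ethynyl member would have the slightly lower barrier.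

An energy is now needed, and its convention with it: what follows is electronic energy at ωB97M-V/def2-TZVP on geometries from B3LYP-D3(BJ)/def2-SVP in the gas phase wherever nothing else is named, with each barrier counted from the minimum at the reactant end of the path. On the order of the two members, the blind forecast that the ethynyl member would have the lower barrier holds: the barrier in electronic energy above the minimum at the reactant end of the path at ωB97M-V/def2-TZVP//B3LYP-D3(BJ)/def2-SVP in the gas phase for the hydrogen member, 25.3 kcal/mol, is higher than that for the ethynyl member, 23.9 kcal/mol. The spacing between them is the next thing to know: the barrier in electronic energy above the minimum at the reactant end of the path at ωB97M-V/def2-TZVP//B3LYP-D3(BJ)/def2-SVP in the gas phase of the ethynyl member lies 1.4 kcal/mol below that of the hydrogen member. The blind forecast of 1.5 kcal/mol for the gap by which the ethynyl member would lie below the other, both barriers taken in electronic energy above the minimum at the reactant end of the path at ωB97M-V/def2-TZVP//B3LYP-D3(BJ)/def2-SVP in the gas phase, came out 0.1 kcal/mol too large, which counts as a hit.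

How far have the bonds to H9 come at each saddle point? To speak of that at all, bond orders are Wiberg bond orders in the IAO basis, at B3LYP-D3(BJ)/def2-SVP. For C9-H9 and C6-H9 the calculation finds that the two members are about the same in the mean share of their change in bond order that the two forming and breaking bonds have made, the share of its change in bond order that C6-H9 has made, the share of its change in bond order that C9-H9 has made and the synchronicity, all at the transition state. As to its place along the path, the transition state is central in both members. Where does each step end? In the computed end points, the reaction energy in electronic energy between the minima at the two ends of the path at ωB97M-V/def2-TZVP//B3LYP-D3(BJ)/def2-SVP in the gas phase for the hydrogen member, -28.5 kcal/mol, is higher than that for the ethynyl member, -35.4 kcal/mol.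

Does the spacing depend on the method that supplied the geometries? There the optimised structures yield a barrier for the hydrogen member of 23.7 kcal/mol in electronic energy above the minimum at the reactant end of the path at B3LYP-D3(BJ)/def2-SVP in the gas phase. Beside it stands a barrier for the ethynyl member of 21.2 kcal/mol in electronic energy above the minimum at the reactant end of the path at B3LYP-D3(BJ)/def2-SVP in the gas phase.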